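A: The forecaster could see the drawn structures, the bonds that change, the level and the medium, and it could see no number of the calculation.

B: Then put the drawing in front of us.

A: Here is the step: `COC(=O)[C:9]1=[CH:8][C@@H:4]2[C@@H](c3cccs3)C[C@H:5]1[O:1][C:3]2=O>>COC(=O)[C:9]1=[CH:5]C[C@H](c2cccs2)[CH:4]=[CH:8]1.O=[C:3]=[O:1]`. As drawn, from left to right, this step is a retro-Diels-Alder loss of carbon dioxide from the bicyclic adduct of a 2-pyrone and an alkene.

B: What can anyone read off that drawing?

A: A ring of six carbons carries a lactone bridge, with O1 on C5 and the carbonyl carbon C3 on C4. The ester group sits on C9, and C8-C9 is the ring double bond. A thienyl group sits on the ring carbon next to C4, and a methylene joins that carbon to C5.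

B: And what has to change?

A: Two bonds break, C4-C3 and C5-O1, and the bridge leaves as carbon dioxide. O1-C3 rises to a double bond. C8-C9 drops to a single bond, while C4-C8 and C9-C5 rise to double bonds.

B: What did the forecaster make of the two breaking bonds?

A: It reasoned that both would gain from delocalization into the C8-C9 alkene as they stretched. It reasoned that the ester on C9 would favour lengthening of the carbon-oxygen bond. It thought the oxygen should be the better leaving partner since it ends up in carbon dioxide. The forecaster expected the carbon-oxygen bond to stretch somewhat beyond the carbon-carbon bond.

B: And the look of the transition state?

A: The forecaster pictured a central transition state. It reasoned that the need to break two sigma bonds would keep the saddle point from being very early.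

B: The barrier?

A: The forecaster reasoned that lactones of this type would need heating without harsh conditions. It thought the conjugating ester would lower the demand somewhat.

B: Now the calculation. Is there a true saddle point?

A: The optimised structure has a single imaginary frequency of 535i cm-1.

B: Start with the carbon-carbon bond.

A: The calculation takes it from C4-C3 at 1.53 Å at the reactant end of the path to C4-C3 at 1.82 Å at the transition state. The forecast of 2.15 Å for C4-C3 came out 0.33 Å too long.

B: And the carbon-oxygen bond?

A: The bridge opens on that side from C5-O1 at 1.45 Å at the reactant end of the path to C5-O1 at 2.15 Å at the transition state. The forecast of 2.25 Å for C5-O1 came out 0.10 Å too long, which counts as a hit.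

B: How far have the two bonds come in electronic terms?

A: By bond order is meant the Wiberg bond order in the IAO basis, by charge the IAO charge, at B3LYP-D3(BJ)/def2-SVP. The saddle point carries a bond order of 0.56 for C4-C3 at the transition state and a bond order of 0.28 for C5-O1. C4-C3 has covered 40% of the way to its product bond order, and C5-O1 has covered 69% of the way to its product bond order. The two breaking bonds have made 55% of their change in bond order on average.

B: So where does the saddle point sit on the path?

A: On position, the blind forecast that the transition state would be central holds: the saddle point is central. The path has a single stage, with a synchronicity of 0.74 at the transition state. As for the sequence, along the path C5-O1 changes before C4-C3.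

B: What does the motion across the saddle look like?

A: C4-C3 makes up 66% of the stretching of the two breaking bonds in the imaginary mode, and C5-O1 makes up 34% of the stretching of the two breaking bonds in the imaginary mode.

B: What of the ring and the departing bridge?

A: The ring shows a bond order of 1.30 for C4-C8 at the transition state, a bond order of 1.38 for C9-C5 and a bond order of 1.37 for C8-C9. The bridge has a bond order of 1.51 for O1-C3. The bridge oxygen carries -0.34 e on O1 at the reactant end of the path and then -0.44 e on O1 at the transition state.

B: How high is the climb, and where does the step end?

A: Energies are given in free energy (low modes after Grimme, 1 M) at ωB97M-V/def2-TZVP//B3LYP-D3(BJ)/def2-SVP in the gas phase, unless something else is named, and a barrier is counted from the minimum at the reactant end of the path. The step has a reaction energy in free energy (low modes after Grimme, 1 M) between the minima at the two ends of the path at ωB97M-V/def2-TZVP//B3LYP-D3(BJ)/def2-SVP in the gas phase that comes to -12.5 kcal/mol. The climb to the saddle point is a barrier in free energy (low modes after Grimme, 1 M) above the minimum at the reactant end of the path at ωB97M-V/def2-TZVP//B3LYP-D3(BJ)/def2-SVP in the gas phase that comes to 35.0 kcal/mol. The blind forecast of 28.0 kcal/mol for the barrier in free energy (low modes after Grimme, 1 M) above the minimum at the reactant end of the path at ωB97M-V/def2-TZVP//B3LYP-D3(BJ)/def2-SVP in the gas phase came out 7.0 kcal/mol too low.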